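The step `F[C:8]1=[CH:7][C@H:4]([B:2]2OCCO2)[CH:3]=[CH:9]1>>F[C:8]1=[CH:9][C@@H:3]([B:2]2OCCO2)[CH:4]=[CH:7]1` makes the bond B2-C3 and breaks the bond B2-C4. The boron atom B2 carries the two oxygens of its own ring, and it is bonded to the ring carbon C4 on the left and to the neighbouring ring carbon C3 on the right. Fluorine stays on C8 on both sides. The drawing also moves the ring's double bonds. C4-C7 rises to a double bond, and C9-C8 rises to a double bond. C3-C9 drops to a single bond, and C8-C7 drops to a single bond.

As drawn, from left to right, this step is a [1,5]-sigmatropic shift of a boryl group around a cyclopentadiene ring. The two sides of this step are mirror images of one molecule, which a drawing without stereo marks does not show: the step is degenerate.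

How high is the barrier of this step, and in which kind of energy is it counted? How far does the figure move from one kind of energy to the next? How far does it move when the same structures are treated with other methods? All the figures that answer these questions belong to one and the same saddle point.

For the reference value, unless something else is named, barriers are counted from the reactant at its lowest located minimum and given in electronic energy, in the gas phase, at ωB97M-V/def2-TZVP//B3LYP-D3(BJ)/def2-SVP. On this footing the calculation finds a barrier that comes to 14.7 kcal/mol in electronic energy above the reactant at its lowest located minimum at ωB97M-V/def2-TZVP//B3LYP-D3(BJ)/def2-SVP in the gas phase.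

The zero-point term comes next, and with it the step shows a barrier that comes to 14.0 kcal/mol in electronic energy with zero-point energy above the reactant at its lowest located minimum at ωB97M-V/def2-TZVP//B3LYP-D3(BJ)/def2-SVP in the gas phase. As a shift, at B3LYP-D3(BJ)/def2-SVP in the gas phase, electronic energy with zero-point energy in place of electronic energy moves the barrier, counted from the reactant at its lowest located minimum, by 0.7 kcal/mol: the two values count as about the same.

The enthalpy of activation is the enthalpy of the saddle point minus that of the reactant: the electronic energy difference with zero-point and thermal corrections included. The step then has a barrier that comes to 13.5 kcal/mol in enthalpy above the reactant at its lowest located minimum at ωB97M-V/def2-TZVP//B3LYP-D3(BJ)/def2-SVP in the gas phase. Seen as a shift, at B3LYP-D3(BJ)/def2-SVP in the gas phase, enthalpy in place of electronic energy lowers the barrier, counted from the reactant at its lowest located minimum, by 1.2 kcal/mol.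

Free energy is the next kind, and the calculation places the step at a barrier that comes to 15.7 kcal/mol in free energy (harmonic, 1 atm) above the reactant at its lowest located minimum at ωB97M-V/def2-TZVP//B3LYP-D3(BJ)/def2-SVP in the gas phase. The other standard state brings a barrier that comes to 15.7 kcal/mol in free energy (harmonic, 1 M) above the reactant at its lowest located minimum at ωB97M-V/def2-TZVP//B3LYP-D3(BJ)/def2-SVP in the gas phase.

The treatment of the low modes is a further choice, and it yields a barrier that comes to 14.7 kcal/mol in free energy (low modes after Grimme, 1 atm) above the reactant at its lowest located minimum at ωB97M-V/def2-TZVP//B3LYP-D3(BJ)/def2-SVP in the gas phase. With the other standard state, the step has a barrier that comes to 14.7 kcal/mol in free energy (low modes after Grimme, 1 M) above the reactant at its lowest located minimum at ωB97M-V/def2-TZVP//B3LYP-D3(BJ)/def2-SVP in the gas phase. The corresponding shifts are these: at B3LYP-D3(BJ)/def2-SVP in the gas phase, free energy (low modes after Grimme, 1 atm) in place of electronic energy moves the barrier, counted from the reactant at its lowest located minimum, by 0.0 kcal/mol: the two values count as about the same. Likewise, at B3LYP-D3(BJ)/def2-SVP in the gas phase, free energy (low modes after Grimme, 1 M) in place of electronic energy moves the barrier, counted from the reactant at its lowest located minimum, by 0.0 kcal/mol: the two values count as about the same.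

What remains is the method applied to fixed structures. Side by side, keeping the structures of the saddle point and of the minima on both sides as B3LYP-D3(BJ)/def2-SVP gave them, the barrier in electronic energy above the reactant at its lowest located minimum in the gas phase is 14.2 kcal/mol at B3LYP-D3(BJ)/def2-SVP, 15.8 kcal/mol at B3LYP-D3(BJ)/def2-TZVP, 15.3 kcal/mol at ωB97X-D/6-311+G(d,p), 15.1 kcal/mol at ωB97X-D/def2-TZVP and 14.7 kcal/mol at ωB97M-V/def2-TZVP.

Each of these can also be read as a step away from the method of the geometry. In the first case, from B3LYP-D3(BJ)/def2-SVP to B3LYP-D3(BJ)/def2-TZVP//B3LYP-D3(BJ)/def2-SVP the barrier, counted from the reactant at its lowest located minimum, rises by 1.6 kcal/mol; both barriers are in electronic energy in the gas phase. In the second, from B3LYP-D3(BJ)/def2-SVP to ωB97X-D/6-311+G(d,p)//B3LYP-D3(BJ)/def2-SVP the barrier, counted from the reactant at its lowest located minimum, rises by 1.1 kcal/mol; both barriers are in electronic energy in the gas phase. In the third, from B3LYP-D3(BJ)/def2-SVP to ωB97X-D/def2-TZVP//B3LYP-D3(BJ)/def2-SVP the barrier, counted from the reactant at its lowest located minimum, moves by 0.9 kcal/mol: the two values count as about the same; both barriers are in electronic energy in the gas phase.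

Where does the step lead?

The path shows a 0.0 kcal/mol reaction energy in electronic energy between the minima at the two ends of the path at B3LYP-D3(BJ)/def2-SVP in the gas phase. The step has a 0.0 kcal/mol reaction energy in electronic energy between the minima at the two ends of the path at ωB97M-V/def2-TZVP//B3LYP-D3(BJ)/def2-SVP in the gas phase.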